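What sits on and beside the reacting atoms in `CO[C:4](=[CH2:3])[CH2:1][O:6][C:7](N(C)C)=[S:9]>>CO[C:4]([CH2:3][S:9][C:7](N(C)C)=[O:6])=[CH2:1]`? C4 carries a methoxy group, and it is joined to the methylene carbons C1 and C3. C7 carries a dimethylamino group and is bonded to both heteroatoms, O6 and S9. O6 links C7 to C1, and C3 is a terminal methylene.

As drawn, from left to right, this step is a concerted [3,3] rearrangement of an O-allylic thiono compound to the S-allylic thiolo compound.

Which bonds have to change? S9-C3 forms and O6-C1 breaks. C7-O6 rises to a double bond, as does C1-C4, while S9-C7 and C4-C3 each drop to a single bond. At the saddle point the reacting atoms form a ring of six atoms, a chair.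

What could be inferred from the structures alone? The forecaster reasoned that a thiocarbonyl is a weak double bond and that the product gains a strong carbonyl. It expected this exchange to carry the step downhill. The forecaster reasoned that the dimethylamino group should ease charge build-up at the transition state. It also thought that the methoxy group would make C3 nucleophilic toward sulfur, which should lower the barrier.

Before any number can be trusted, its terms must be known: energies are given in electronic energy at ωB97M-V/def2-TZVP//B3LYP-D3(BJ)/def2-SVP in the gas phase, unless something else is named, and a barrier is counted from the reactant at its lowest located minimum. How high is the saddle point, then? The calculation gives a 37.9 kcal/mol barrier in electronic energy above the reactant at its lowest located minimum at ωB97M-V/def2-TZVP//B3LYP-D3(BJ)/def2-SVP in the gas phase. On that height, the blind forecast of 23.0 kcal/mol for the barrier in electronic energy above the reactant at its lowest located minimum at ωB97M-V/def2-TZVP//B3LYP-D3(BJ)/def2-SVP in the gas phase was 14.9 kcal/mol too low.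

Is there a second place to count from? The path itself offers one, with a 37.9 kcal/mol barrier in electronic energy above the minimum at the reactant end of the path at ωB97M-V/def2-TZVP//B3LYP-D3(BJ)/def2-SVP in the gas phase.

Does the height depend on the level? The barrier in electronic energy above the reactant at its lowest located minimum in the gas phase, always with the saddle point and the minima on both sides as optimised at B3LYP-D3(BJ)/def2-SVP, comes to 31.8 kcal/mol at B3LYP-D3(BJ)/def2-SVP, 35.4 kcal/mol at PBE0-D3(BJ)/def2-SVP, 36.8 kcal/mol at ωB97X-D/6-311+G(d,p), 37.8 kcal/mol at ωB97X-D/def2-TZVP and 37.9 kcal/mol at ωB97M-V/def2-TZVP.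

How large is each shift? Going from B3LYP-D3(BJ)/def2-SVP to PBE0-D3(BJ)/def2-SVP//B3LYP-D3(BJ)/def2-SVP, in electronic energy in the gas phase, raises the barrier, counted from the reactant at its lowest located minimum, by 3.6 kcal/mol. Next, going from B3LYP-D3(BJ)/def2-SVP to ωB97X-D/6-311+G(d,p)//B3LYP-D3(BJ)/def2-SVP, in electronic energy in the gas phase, raises the barrier, counted from the reactant at its lowest located minimum, by 5.0 kcal/mol. Finally, going from B3LYP-D3(BJ)/def2-SVP to ωB97X-D/def2-TZVP//B3LYP-D3(BJ)/def2-SVP, in electronic energy in the gas phase, raises the barrier, counted from the reactant at its lowest located minimum, by 6.0 kcal/mol.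

And where does the step lead? The step has a reaction energy of -2.5 kcal/mol in electronic energy between the minima at the two ends of the path at ωB97M-V/def2-TZVP//B3LYP-D3(BJ)/def2-SVP in the gas phase. The calculation also gives a reaction energy of -1.7 kcal/mol in electronic energy between the minima at the two ends of the path at B3LYP-D3(BJ)/def2-SVP in the gas phase. It further gives a reaction energy of -13.8 kcal/mol in electronic energy between the separate, relaxed molecules of the two sides at ωB97M-V/def2-TZVP//B3LYP-D3(BJ)/def2-SVP in the gas phase. The blind forecast of -17.0 kcal/mol for the reaction energy in electronic energy between the separate, relaxed molecules of the two sides at ωB97M-V/def2-TZVP//B3LYP-D3(BJ)/def2-SVP in the gas phase was 3.2 kcal/mol too low.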